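`C/[N+:3]([CH2-:8])=[CH:2]/C.C[Se][CH:7]=[CH2:5]>>C[Se][C@@H:7]1[C@@H:2](C)[N:3](C)[CH2:8][CH2:5]1`

`C/[N+:3]([CH2-:8])=[CH:2]/C.FC(F)(F)[CH:7]=[CH2:5]>>C[N:3]1[CH2:8][CH2:5][C@@H:7](C(F)(F)F)[C@@H:2]1C`

One class holds both reactions shown: taken from left to right as drawn, either one is a 1,3-dipolar cycloaddition of an azomethine ylide to an alkene.

The single change: the methylseleno member has a methylseleno group on C7, bound through selenium, and the trifluoromethyl member has a trifluoromethyl group there, bound through its carbon. Left-hand side of each reaction: two molecules. One is the azomethine ylide. Its N3 carries a methyl group, a formal positive charge and a double bond to C2; C2 carries a methyl group; C8 is a methylene end on N3 with a formal negative charge. The other is the alkene, with a double bond between C7, which holds the changed group, and C5, a terminal methylene. Right-hand side: one molecule, a saturated five-membered ring of N3, C2, C7, C5 and C8. New on that side are C2-C7 and C8-C5, each joining the two left-hand molecules. C2-N3 drops to a single bond, C7-C5 drops to a single bond, and the formal charges on N3 and C8 are gone. The changed group sits directly on C7 on both sides: an alkene carbon on the left, a ring carbon on the right, and one end of the new bond C2-C7.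

Which member has the lower, that is the more negative, reaction energy is said only for differences above 1.0 kcal/mol; gas phase and electronic energy are common to the four reaction energies; a reaction energy is, for both members, the difference between the separate, relaxed molecules of the two sides, left-hand side subtracted from right-hand side; structures are not part of the comparison: reactants and products are those optimised at B3LYP-D3(BJ)/def2-SVP for both levels.

The methylseleno member has a reaction energy of -66.7 kcal/mol at B3LYP-D3(BJ)/def2-SVP, the trifluoromethyl member one of -72.5 kcal/mol, so that the trifluoromethyl member lies 5.8 kcal/mol lower.

The methylseleno member's reaction energy at ωB97M-V/def2-TZVP amounts to -71.7 kcal/mol, the trifluoromethyl member's to -76.5 kcal/mol; the difference comes to 4.8 kcal/mol, and the lower value belongs to the trifluoromethyl member.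

Run the trifluoromethyl member's reaction forwards and the methylseleno member's backwards, on paper: the energy of that exchange is the trifluoromethyl member's reaction energy less the methylseleno member's.

Putting ωB97M-V/def2-TZVP in place of B3LYP-D3(BJ)/def2-SVP shifts the methylseleno member's reaction energy by -5.0 kcal/mol and the trifluoromethyl member's by -4.0 kcal/mol; the difference was -5.8 kcal/mol and becomes -4.8 kcal/mol: a change of 1.0 kcal/mol.

In this class, where 603 pairs of 487 reactions are counted, signs aside, the median is 6.5 kcal/mol for a reaction energy's shift and 0.8 kcal/mol for a difference's change, and 1.4 kcal/mol bounds the change in eight pairs out of ten; a lower member can be named at B3LYP-D3(BJ)/def2-SVP in 488 pairs: at ωB97M-V/def2-TZVP the same member is lower in 442, the other in 2, and the call is too close in 44; the pairs counted for the class include this pair.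

If a pair is a new one of this class, the difference at ωB97M-V/def2-TZVP can be put equal to the one at B3LYP-D3(BJ)/def2-SVP, a rule that is off by 1.4 kcal/mol or less eight times out of ten; the lower member stays the lower in 442 of 488 pairs that can be ranked; single reaction energies are shifted at least twice as much, 6.5 kcal/mol against 0.8 kcal/mol in the median; whether either level is right in itself, these counts do not say.

This pair's own difference changes by 1.0 kcal/mol between the two settings, within the rule's 1.4 kcal/mol; at B3LYP-D3(BJ)/def2-SVP as at ωB97M-V/def2-TZVP, the lower reaction energy belongs to the trifluoromethyl member.

How often such an estimate holds was counted on some computed cases of the class; for further cases it may hold less often.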